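The first thought on seeing the structures would go to the five-membered ring that holds sulfur and nitrogen. The step as drawn is `C[Si](C)(C)Cc1ccc(-[c:2]2[n:8][s:5][c:4](=O)[o:6]2)o1>>C[Si](C)(C)Cc1ccc([C:2]#[N+:8][S-:5])o1.O=[C:4]=[O:6]`. The step drawn here, read from left to right, is a loss of carbon dioxide from a 1,3,4-oxathiazol-2-one to a nitrile sulfide.

What can be read off the drawing? In the ring, C2 is bonded to N8 and O6, S5 stands between N8 and C4, and C4 carries the carbonyl oxygen beside O6. The side chain with the silicon and its own oxygen ring stays on C2 on both sides of the arrow. Two bonds break, C2-O6 and S5-C4. In the same step C2-N8 rises to a triple bond and C4-O6 rises to a double bond. Nothing else enters the reaction, and the one molecule on the left gives two on the right.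

How high should the climb be? The forecaster reasoned that the barrier would be set by the bond breaking that must be paid for. It expected the new multiple bonds to pay that cost back only in part at the saddle point. The forecaster argued that many bonding changes would have to be coordinated. It judged the nitrile sulfide to be a high-energy species. The forecaster guessed a figure for the barrier from these costs.

Which of the two breaking bonds should stretch further? The forecaster judged S5-C4 to be the weaker of the two. It expected S5-C4 to be stretched the further, since C4 would gain a strong double bond as the sulfur leaves. The forecaster thought C2-O6 would lengthen less, since conjugation around the ring should give it partial double-bond character.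

And the look of the whole transition state? The forecaster pictured a structure neither very early nor very late, roughly midway between ring and fragments.

What does the saddle point of the calculation look like? The optimised structure has a single imaginary frequency of 395i cm-1, and the path runs in one stage.

Take the carbon-oxygen bond. Its path runs from C2-O6 at 1.37 Å at the reactant end of the path to C2-O6 at 2.04 Å at the transition state. The forecast of 1.90 Å for C2-O6 was 0.14 Å too short, which counts as a hit.

The sulfur-carbon bond is the other one to settle. The computed path takes it from S5-C4 at 1.79 Å at the reactant end of the path to S5-C4 at 2.10 Å at the transition state. The forecast of 2.40 Å for S5-C4 was 0.30 Å too long. The guess that S5-C4 would stretch further than C2-O6 did not hold.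

How far have the bonds come in electronic terms? By bond order is meant the Wiberg bond order in the IAO basis, by charge the IAO charge, at B3LYP-D3(BJ)/def2-SVP. The bond order of S5-C4 at the transition state, 0.60, is larger than that of C2-O6, 0.27. The two bonds that gain order stand at a C2-N8 bond order of 2.16 at the transition state and a C4-O6 bond order of 1.50.

The charges on the ring atoms belong to the same question. The oxygen in the ring goes from -0.29 e on O6 at the reactant end of the path to -0.45 e on O6 at the transition state. The sulfur goes from 0.35 e on S5 at the reactant end of the path to 0.15 e on S5 at the transition state.

Where on the way from ring to fragments does this structure stand? C2-O6 has covered 74% of the way to its product bond order, and S5-C4 has covered 42% of the way to its product bond order. The motion over the saddle point has its own measure: of the stretching of the two breaking bonds in the imaginary mode, C2-O6 makes up 70%. The same structure has a synchronicity of 0.72 at the transition state. The two breaking bonds have made 58% of their change in bond order on average at the transition state. The blind forecast that the transition state would be central holds: the transition state is central.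

What remains is the energy. The level is ωB97M-V/def2-TZVP//B3LYP-D3(BJ)/def2-SVP in the gas phase and the energies are given in free energy (harmonic, 1 M), unless something else is named; a barrier is counted from the minimum at the reactant end of the path. Across the whole step the calculation has a 10.5 kcal/mol reaction energy in free energy (harmonic, 1 M) between the minima at the two ends of the path at ωB97M-V/def2-TZVP//B3LYP-D3(BJ)/def2-SVP in the gas phase.

The continuum models of two media give a side view of the climb. Going from the gas phase to the SMD (solvation model based on density) continuum model of toluene at B3LYP-D3(BJ)/def2-SVP, in electronic energy, lowers the barrier, counted from the reactant at its lowest located minimum, by 1.5 kcal/mol. Going from the gas phase to the SMD (solvation model based on density) continuum model of acetonitrile at B3LYP-D3(BJ)/def2-SVP, in electronic energy, lowers the barrier, counted from the reactant at its lowest located minimum, by 2.9 kcal/mol.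

Now the climb itself, functional by functional. The barrier in free energy (harmonic, 1 M) above the minimum at the reactant end of the path in the gas phase, always with the saddle point and the minima on both sides as optimised at B3LYP-D3(BJ)/def2-SVP, comes to 29.6 kcal/mol at B3LYP-D3(BJ)/def2-SVP, 35.3 kcal/mol at PBE0-D3(BJ)/def2-SVP, 35.6 kcal/mol at PBE0-D3(BJ)/def2-TZVP, 36.2 kcal/mol at ωB97X-D/def2-SVP and 36.5 kcal/mol at ωB97M-V/def2-TZVP. The blind forecast of 32.0 kcal/mol for the barrier in free energy (harmonic, 1 M) above the minimum at the reactant end of the path at ωB97M-V/def2-TZVP//B3LYP-D3(BJ)/def2-SVP in the gas phase was 4.5 kcal/mol too low.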